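The groups around the moving bond are where your question about this turn starts. In `C(=O)(NCC=C)[C@H:1]([N:4]([C:3](=[O:5])[c:2]1cncc[cH:7]1)[C@H:6](C)c1ccccc1)C(C)C`, compound P, C3 carries O5 and a pyridine ring through C2, while N4 carries C1, which bears an isopropyl group and an allyl amide, and C6, which bears a methyl group and a phenyl ring. In `c1ccnc[c:14]1[C:10](=[O:12])[N:8]([C@H:9](C([NH:11]CC=C)=O)C(C)C)[CH2:13]c1ccncc1`, compound Q, C10 carries O12 and a pyridine ring through C14, while N8 carries C9, with the same isopropyl group and allyl amide, and C13, a methylene joined to another pyridine ring. Each shows a rotation around the carbon-nitrogen bond in a tertiary amide. Alike, then: each moving bond joins a carbonyl carbon bearing a pyridine ring to a fully substituted nitrogen, and in both the ring on that carbonyl is joined through the atom one carbon away from the ring nitrogen. The contrast sits on nitrogen, where C6 is a branched carbon and C13 a methylene. These molecules differ in more than the groups beside the axis. Here is where the values that follow come from. Geometries and energies were produced by a neural network potential, OrbMol v2.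

Take compound P first, and keep your eye on O5 and on which nitrogen arm faces it. The side of O5 of compound P is held by C6 at the outset and by C1 at the finish, and at the top both groups on N4 of compound P lean toward O5, one on each face of the carbonyl plane. Follow the turn through its angles: the dihedral angle O5-C3-N4-C1 of compound P moves from about 155° through 66° at the top to about 5°, while the torsion angle O5-C3-N4-C6 of compound P is about -5° at the outset, -73° at the top and about -150° at the finish. C3-N4 of compound P goes from 1.37 Å at the outset to 1.44 Å at the top and to 1.38 Å at the finish, and the angle sum at N4 of compound P moves from 357° through about 345° at the top to 355°. At the outset C3-O5 of compound P is 1.22 Å, at the top 1.21 Å, at the finish 1.22 Å, and at the top C3-C2 of compound P comes to 1.49 Å; it is 1.50 Å at the outset and 1.50 Å at the finish. A turn about C3-C2 of compound P comes with the motion: at the outset the departure from flat about C3-C2 of compound P is about 50°, at the top about 5°, at the finish about 70°. Counting starts at the starting minimum, in gas-phase electronic energy. This turn asks a barrier of 11.4 kcal/mol for compound P. A single starting conformer stands behind each barrier. The step of compound P ends 3.1 kcal/mol above its start, which leaves a return barrier of compound P of 8.3 kcal/mol.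

Compound Q goes through the same kind of turn with its own partners. C9 and C13 of compound Q trade places: C9 is on the side of O12 at the outset, C13 at the finish. C10-N8 of compound Q reads 1.43 Å at the top, against 1.37 Å at the outset and 1.36 Å at the finish, and the group joined through C10-C14 of compound Q turns as well. Now look at the allyl amide on C9, whose nitrogen holds H11: H11···O12 of compound Q goes from 2.1 Å at the outset to 2.0 Å at the top and to 4.5 Å at the finish. Here the motion needs a climb of 16.8 kcal/mol to the saddle point for compound Q, and end minus start of compound Q comes to 0.4 kcal/mol, and the two count as level.

Each molecule has one located transition state here, and others may exist. Behind these energies stands a reference method as well. OrbMol v2 was fitted to ωB97M-V/def2-TZVPD. Now set the climbs side by side. The barrier of compound Q is 5.4 kcal/mol higher than that of compound P.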